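What can be read off the drawing before any energy is asked for? In `N#Cc1cccc([C@H:5]([CH:1]=[CH2:9])[O:2][C:8]#[N:4])c1` the carbon C5 carries three groups: an aryl ring with a cyano group in the meta position, the vinyl group made of C1 and C9, and the cyanate oxygen O2. The cyanate ends in N4, and the product `N#Cc1cccc(/[CH:5]=[CH:1]\[CH2:9][N:4]=[C:8]=[O:2])c1` has that nitrogen on C9. N4-C9 forms and O2-C5 breaks. C5-C1 and O2-C8 rise to double bonds, C1-C9 drops to a single bond, and C8-N4 drops from a triple to a double bond. The reacting atoms form a ring of six atoms at the transition state.

What would one say of the energies from the structures alone? The forecaster reasoned that the benzylic position of C5 weakens the bond to oxygen, and that the meta cyano group would blunt this help but would leave some of it. It reasoned that the turn from cyanate to isocyanate should release much energy, and that the new alkene next to the aryl ring would add to it. It expected the cis arrangement across the new double bond to take a little back.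

Which convention applies to the energies? Here, unless something else is named, an energy here is an electronic energy at ωB97M-V/def2-TZVP on geometries from B3LYP-D3(BJ)/def2-SVP in the gas phase, and a barrier is counted from the reactant at its lowest located minimum. For the saddle point the calculation gives a barrier of 18.6 kcal/mol in electronic energy above the reactant at its lowest located minimum at ωB97M-V/def2-TZVP//B3LYP-D3(BJ)/def2-SVP in the gas phase. On the height of the climb, the blind forecast of 21.0 kcal/mol for the barrier in electronic energy above the reactant at its lowest located minimum at ωB97M-V/def2-TZVP//B3LYP-D3(BJ)/def2-SVP in the gas phase lies 2.4 kcal/mol over the calculated value. The product side lies at a -27.7 kcal/mol reaction energy in electronic energy between the separate, relaxed molecules of the two sides at ωB97M-V/def2-TZVP//B3LYP-D3(BJ)/def2-SVP in the gas phase. The blind forecast of -22.0 kcal/mol for the reaction energy in electronic energy between the separate, relaxed molecules of the two sides at ωB97M-V/def2-TZVP//B3LYP-D3(BJ)/def2-SVP in the gas phase lies 5.7 kcal/mol over the calculated value.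

What does another kind of energy do to the same saddle point? As a start, going from electronic energy to electronic energy with zero-point energy at B3LYP-D3(BJ)/def2-SVP in the gas phase moves the barrier, counted from the reactant at its lowest located minimum, by 0.7 kcal/mol, which counts as about the same. The enthalpy of activation is the difference in enthalpy between the saddle point and the reactant, thermal terms included. Here going from electronic energy to enthalpy at B3LYP-D3(BJ)/def2-SVP in the gas phase lowers the barrier, counted from the reactant at its lowest located minimum, by 1.2 kcal/mol. With the entropy term included, one finds a barrier of 19.4 kcal/mol in free energy (harmonic, 1 M) above the reactant at its lowest located minimum at ωB97M-V/def2-TZVP//B3LYP-D3(BJ)/def2-SVP in the gas phase. With the low modes treated otherwise, the result is a barrier of 18.7 kcal/mol in free energy (low modes after Grimme, 1 M) above the reactant at its lowest located minimum at ωB97M-V/def2-TZVP//B3LYP-D3(BJ)/def2-SVP in the gas phase.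

What do other levels say on the same geometries? Side by side, the barrier in electronic energy above the reactant at its lowest located minimum in the gas phase, always with the saddle point and the minima on both sides as optimised at B3LYP-D3(BJ)/def2-SVP, comes to 12.8 kcal/mol at B3LYP-D3(BJ)/def2-SVP, 20.3 kcal/mol at M06-2X/6-311+G(d,p), 21.3 kcal/mol at M06-2X/6-31G(d), 17.4 kcal/mol at ωB97X-D/6-311+G(d,p) and 18.6 kcal/mol at ωB97M-V/def2-TZVP. And a medium around the molecule? For toluene, going from the gas phase to the SMD (solvation model based on density) continuum model of toluene at B3LYP-D3(BJ)/def2-SVP, in electronic energy, lowers the barrier, counted from the reactant at its lowest located minimum, by 1.6 kcal/mol. For acetonitrile, going from the gas phase to the SMD (solvation model based on density) continuum model of acetonitrile at B3LYP-D3(BJ)/def2-SVP, in electronic energy, lowers the barrier, counted from the reactant at its lowest located minimum, by 2.9 kcal/mol.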